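How does the ring nitrogen of a chloropyridine come to carry the ethyl group of ethyl fluoride?

Let us begin with what the drawing shows: `Clc1cc[n:5]cc1.C[CH2:3][F:7]>>C[CH2:3][n+:5]1ccc(Cl)cc1.[F-:7]`. N5 is the nitrogen of a six-membered ring, and the chlorine sits on the ring carbon opposite N5. C3 is a methylene carbon that carries a methyl group and F7. Between the two sides of the drawing, N5-C3 forms and C3-F7 breaks. The step drawn here, read from left to right, is a Menshutkin-type alkylation of an azine at nitrogen by an alkyl halide.

The forecaster reasoned that fluoride would leave poorly because the carbon-fluorine bond would be short and strong. The forecaster argued that the chlorine would draw electron density from the ring and weaken N5 as a nucleophile. The methyl group on C3 was expected to add a little to the barrier. The forecaster concluded that all three points would push the barrier up. It reasoned that much of the bond formation would be needed before fluoride could depart. The transition state should therefore be late, with N5-C3 largely formed and C3-F7 considerably stretched. The forecaster pictured a single event with no intermediate, one stage through one transition state. Along that path N5-C3 was expected to change before C3-F7.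

Now we can walk the path. The level is B3LYP-D3(BJ)/ma-def2-SVP (with p functions on hydrogen) in a conductor-like polarizable continuum model of acetonitrile and the energies are given in electronic energy, unless something else is named; a barrier is counted from the complex of the two partners; the geometries were optimised in that medium too. One more convention: by bond order is meant the Wiberg bond order in the IAO basis. The blind forecast that the path would run in one stage holds: the path runs in one stage.

Watch C3 and its two partners, N5 and F7: 50% into the stretch of the path in which the bonds change, the electronic energy at B3LYP-D3(BJ)/ma-def2-SVP (with p functions on hydrogen) in a conductor-like polarizable continuum model of acetonitrile stands at 28.1 kcal/mol above the complex of the two partners; N5-C3 is 2.04 Å long (bond order 0.41), C3-F7 is 1.97 Å long (0.33).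

Where does the transition state lie? The transition state comes at 48% of the stretch of the path in which the bonds change. For its character, the blind forecast that the transition state would be late does not hold: judged by how far the bond changes have come at the transition state, 50% on average (under 40% early, over 60% late), the transition state is central; the per cent of the stretch says where it lies on the way, which is another measure.

Do the two bonds change together or one after the other? The blind forecast that N5-C3 would change before C3-F7 along the path has the numbers leaning against it: they put C3-F7 ahead, though not by enough on every measure for a firm call. Taking C3-F7 on its own, C3-F7 reaches half of its change at 42% of the stretch of the path in which the bonds change. For N5-C3, N5-C3 reaches half of its change at 55% of that stretch.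

How high is the saddle point? The calculation offers a barrier in electronic energy above the complex of the two partners at ωB97M-V/def2-TZVP//B3LYP-D3(BJ)/ma-def2-SVP (with p functions on hydrogen) in a conductor-like polarizable continuum model of acetonitrile that comes to 34.6 kcal/mol. On the path itself the figure is a barrier in electronic energy above the complex of the two partners at B3LYP-D3(BJ)/ma-def2-SVP (with p functions on hydrogen) in a conductor-like polarizable continuum model of acetonitrile that comes to 28.1 kcal/mol. The blind forecast of 32.0 kcal/mol for the barrier in electronic energy above the complex of the two partners at B3LYP-D3(BJ)/ma-def2-SVP (with p functions on hydrogen) in a conductor-like polarizable continuum model of acetonitrile was 3.9 kcal/mol too high.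

The atoms to watch remain N5, C3 and F7: 95% into the stretch of the path in which the bonds change, the electronic energy at B3LYP-D3(BJ)/ma-def2-SVP (with p functions on hydrogen) in a conductor-like polarizable continuum model of acetonitrile stands at 10.1 kcal/mol above the complex of the two partners; N5-C3 is 1.61 Å long (bond order 0.84), C3-F7 is 2.43 Å long (0.04). The point at 95% of that stretch is not the path's end: its energy stands 9.1 kcal/mol above the minimum at the product end of the path. The step as a whole has a reaction energy in electronic energy between the minima at the two ends of the path at B3LYP-D3(BJ)/ma-def2-SVP (with p functions on hydrogen) in a conductor-like polarizable continuum model of acetonitrile that comes to 1.0 kcal/mol.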